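What can be read off `CO[C@H:8]([CH:3]=[CH2:1])[O:4][C:9](N(C)C)=[CH2:5]` before any energy is known? C8 carries a methoxy group, the vinyl group made of C3 and C1, and O4. On the other side of O4 stands C9, which bears a dimethylamino group and the methylene end C5. In the product `CO/[CH:8]=[CH:3]\[CH2:1][CH2:5][C:9](N(C)C)=[O:4]` the bond C5-C1 forms and O4-C8 breaks. C9-O4 rises to a double bond and C8-C3 rises to a double bond, while C5-C9 drops to a single bond and C3-C1 drops to a single bond. The reacting atoms form a ring of six atoms at the transition state, a chair.

How high would the climb be, judged from the drawing alone? The forecaster reasoned that C8 takes on cation-like character as its oxygen departs, and that the methoxy group should steady it. It reasoned that the dimethylamino group on C9 should push electrons toward the oxygen side and speed the cleavage. With both groups cooperating, the barrier was expected to lie below that of an unsubstituted parent ether. For the reaction energy, the forecaster argued that the strong amide carbonyl gained should outweigh what is given up.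

A number needs its convention: the level is ωB97M-V/def2-TZVP//B3LYP-D3(BJ)/def2-SVP in the gas phase and the energies are given in electronic energy, unless something else is named; a barrier is counted from the reactant at its lowest located minimum. In that convention the saddle point stands at a 25.5 kcal/mol barrier in electronic energy above the reactant at its lowest located minimum at ωB97M-V/def2-TZVP//B3LYP-D3(BJ)/def2-SVP in the gas phase. The blind forecast of 21.0 kcal/mol for the barrier in electronic energy above the reactant at its lowest located minimum at ωB97M-V/def2-TZVP//B3LYP-D3(BJ)/def2-SVP in the gas phase came out 4.5 kcal/mol too low. For the two sides of the step, the blind forecast of -22.0 kcal/mol for the reaction energy in electronic energy between the separate, relaxed molecules of the two sides at ωB97M-V/def2-TZVP//B3LYP-D3(BJ)/def2-SVP in the gas phase came out 9.3 kcal/mol too high.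

Which kind of energy is meant? Zero-point energy is the vibrational energy that a molecule keeps even in its lowest vibrational state. Including it leaves a 24.5 kcal/mol barrier in electronic energy with zero-point energy above the reactant at its lowest located minimum at ωB97M-V/def2-TZVP//B3LYP-D3(BJ)/def2-SVP in the gas phase. The thermal terms come next, and going from electronic energy to enthalpy at B3LYP-D3(BJ)/def2-SVP in the gas phase lowers the barrier, counted from the reactant at its lowest located minimum, by 1.3 kcal/mol. With entropy included the calculation has a 25.3 kcal/mol barrier in free energy (harmonic, 1 atm) above the reactant at its lowest located minimum at ωB97M-V/def2-TZVP//B3LYP-D3(BJ)/def2-SVP in the gas phase. Treating the low modes separately and changing the standard state gives a 25.1 kcal/mol barrier in free energy (low modes after Grimme, 1 M) above the reactant at its lowest located minimum at ωB97M-V/def2-TZVP//B3LYP-D3(BJ)/def2-SVP in the gas phase.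

What does the choice of level do on fixed geometries? Side by side, on the geometries optimised at B3LYP-D3(BJ)/def2-SVP, the saddle point's and those of the minima on both sides, the barrier in electronic energy above the reactant at its lowest located minimum in the gas phase comes to 20.1 kcal/mol at B3LYP-D3(BJ)/def2-SVP, 27.1 kcal/mol at M06-2X/6-31G(d), 26.4 kcal/mol at ωB97X-D/def2-SVP and 25.5 kcal/mol at ωB97M-V/def2-TZVP. Against the level of the geometry, going from B3LYP-D3(BJ)/def2-SVP to M06-2X/6-31G(d)//B3LYP-D3(BJ)/def2-SVP, in electronic energy in the gas phase, raises the barrier, counted from the reactant at its lowest located minimum, by 7.1 kcal/mol. Likewise, going from B3LYP-D3(BJ)/def2-SVP to ωB97X-D/def2-SVP//B3LYP-D3(BJ)/def2-SVP, in electronic energy in the gas phase, raises the barrier, counted from the reactant at its lowest located minimum, by 6.4 kcal/mol.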